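The reactant `C[C@@:2](N)([CH:9]=O)[C:8](O)=[O:4]` is built around a quaternary carbon, C2. It carries four groups: a methyl group, an amino group, the formyl carbon C9 and the carboxyl carbon C8. Within the carboxyl group, C8 is drawn with a double bond to O4 and a single bond to a hydroxyl oxygen. The formyl carbon C9 bears a hydrogen and its own doubly bonded oxygen. The product `C/[C:2](N)=[C:8](/O)[O:4][CH:9]=O` keeps every atom but joins them differently. The formyl group now hangs on O4, and C2 is drawn with a double bond to C8, so that the amino and methyl groups stand on one end of an alkene and the hydroxyl group and the formyloxy group on the other.

Reading one drawing against the other gives the list of changes. C9-O4 forms. C2-C9 breaks. C2-C8 rises to a double bond, and C8-O4 drops to a single bond. The formyl group thus moves from carbon to oxygen across the carboxyl carbon, and the atoms C2, C8, O4 and C9 close a ring of four atoms at the transition state.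

Three questions remain open after the drawings. How high is the energy at the top of the path? Where along the bond changes does that top lie? And what do the two bonds to C9 look like there and at the product end?

Two conventions are needed for the answers. On the energies, energies are given in electronic energy at B3LYP-D3(BJ)/def2-SVP in the gas phase, unless something else is named, and a barrier is counted from the minimum at the reactant end of the path. On the electronic descriptors, the bond orders are of Wiberg's kind, in the IAO basis and the charges are IAO charges.

As for the overall form of the profile, the path has a single stage. The place to look at is therefore the single maximum, where C9 stands between its old partner C2 and its new partner O4. In the calculation, the transition state lies at 55% of the stretch of the path in which the bonds change. The lengths and bond orders of both bonds to C9 show how the formyl carbon is held at this point: 55% into the stretch of the path in which the bonds change, the electronic energy at B3LYP-D3(BJ)/def2-SVP in the gas phase stands at 58.4 kcal/mol above the minimum at the reactant end of the path; C9-O4 is 1.72 Å long (bond order 0.52), C2-C9 is 2.14 Å long (0.34). On the character of this saddle point, judged by how far the bond changes have come, the transition state is central. The calculation also marks the midpoint of each bond change separately: C2-C9 is half changed at 47% of the stretch of the path in which the bonds change, and C9-O4 is half changed at 56% of that stretch.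

The height of the climb is a barrier in electronic energy above the minimum at the reactant end of the path at B3LYP-D3(BJ)/def2-SVP in the gas phase that comes to 58.4 kcal/mol. A single-point evaluation on the same geometry yields a barrier in electronic energy above the minimum at the reactant end of the path at ωB97M-V/def2-TZVP//B3LYP-D3(BJ)/def2-SVP in the gas phase that comes to 60.0 kcal/mol.

What remains is the product end of the path, where the thing to inspect is the distance from C9 to the carbon it has left and the bond to the oxygen that now holds it: 99% into the stretch of the path in which the bonds change, the electronic energy at B3LYP-D3(BJ)/def2-SVP in the gas phase stands at 39.0 kcal/mol above the minimum at the reactant end of the path; C9-O4 is 1.40 Å long (bond order 0.95), C2-C9 is 2.67 Å long (0.02).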